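`COC(=O)C[N+:2](=[CH2:1])[O-:3].COC[C:6]#[CH:5]`

I start with the ring. Five atoms take part: C1, N2, O3, C5 and C6. Three of them come from `COC(=O)C[N+:2](=[CH2:1])[O-:3]`, where C1 is a methylene end, N2 bears the positive formal charge and O3 the negative one. The other two come from `COC[C:6]#[CH:5]`, where C5 is the terminal carbon of the triple bond and C6 bears the methoxymethyl group.

I read the bonds off the drawing. C1-C6 forms. O3-C5 forms. C1-N2 drops to a single bond. The triple bond between C6 and C5 is drawn as a double bond in `COC[C:6]1=[CH:5][O:3][N:2](CC(=O)OC)[CH2:1]1`. That settles the step itself.

Now the question of height. How high is the barrier? From where do I count it? Which level do I quote? I fix a convention: barriers are counted from the separated molecules; unless something else is named they are given in electronic energy, in the gas phase, at ωB97M-V/def2-TZVP//B3LYP-D3(BJ)/def2-SVP.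

With that set, the calculation gives a 9.9 kcal/mol barrier in electronic energy above the separated molecules at ωB97M-V/def2-TZVP//B3LYP-D3(BJ)/def2-SVP in the gas phase.

There are two molecules here. Is there a second starting point for the count? The same saddle point also shows a 17.0 kcal/mol barrier in electronic energy above the complex of the two partners at ωB97M-V/def2-TZVP//B3LYP-D3(BJ)/def2-SVP in the gas phase. How far apart do the two zeros lie? I find that counted from the complex of the two partners the barrier in electronic energy at B3LYP-D3(BJ)/def2-SVP in the gas phase is 11.2 kcal/mol higher than counted from the separated molecules. The depth of the complex is no sharp number here: in a double-zeta basis close partners borrow each other's basis functions, and that lowers both the complex and the transition state by a few kcal/mol against the separated molecules.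

Next I keep the geometries and change the level. Set side by side, with the saddle point and the minima on both sides kept as optimised at B3LYP-D3(BJ)/def2-SVP, the barrier in electronic energy above the separated molecules in the gas phase comes to 3.1 kcal/mol at B3LYP-D3(BJ)/def2-SVP, 5.1 kcal/mol at M06-2X/6-31G(d), 7.8 kcal/mol at PBE0-D3(BJ)/def2-TZVP, 10.5 kcal/mol at ωB97X-D/6-311+G(d,p) and 9.9 kcal/mol at ωB97M-V/def2-TZVP. I take the shifts one at a time. Going from B3LYP-D3(BJ)/def2-SVP to M06-2X/6-31G(d)//B3LYP-D3(BJ)/def2-SVP, in electronic energy in the gas phase, raises the barrier, counted from the separated molecules, by 2.0 kcal/mol. Going from B3LYP-D3(BJ)/def2-SVP to PBE0-D3(BJ)/def2-TZVP//B3LYP-D3(BJ)/def2-SVP, in electronic energy in the gas phase, raises the barrier, counted from the separated molecules, by 4.7 kcal/mol. Going from B3LYP-D3(BJ)/def2-SVP to ωB97X-D/6-311+G(d,p)//B3LYP-D3(BJ)/def2-SVP, in electronic energy in the gas phase, raises the barrier, counted from the separated molecules, by 7.4 kcal/mol.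

The medium is what remains. I begin with toluene. Going from the gas phase to a conductor-like polarizable continuum model of toluene at B3LYP-D3(BJ)/def2-SVP, in electronic energy, raises the barrier, counted from the separated molecules, by 2.8 kcal/mol. Going from the gas phase to the SMD (solvation model based on density) continuum model of toluene at B3LYP-D3(BJ)/def2-SVP, in electronic energy, raises the barrier, counted from the separated molecules, by 2.8 kcal/mol. Then acetonitrile. Going from the gas phase to a conductor-like polarizable continuum model of acetonitrile at B3LYP-D3(BJ)/def2-SVP, in electronic energy, raises the barrier, counted from the separated molecules, by 5.2 kcal/mol. Going from the gas phase to the SMD (solvation model based on density) continuum model of acetonitrile at B3LYP-D3(BJ)/def2-SVP, in electronic energy, raises the barrier, counted from the separated molecules, by 4.8 kcal/mol.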